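`C[C:8]1=[C:9](C2CCCC2)[CH2:4][C:5](=[O:7])[CH2:1]1`

The carbonyl carbon C5 of this ketone carries O7 and stands between two methylene groups, C1 and C4; C1 is bonded to the alkene carbon C8, which bears a methyl group, and C4 to the alkene carbon C9, which bears a cyclopentyl group. The step as drawn is `C[C:8]1=[C:9](C2CCCC2)[CH2:4][C:5](=[O:7])[CH2:1]1>>C[C:8]([C:9](C1CCCC1)=[CH2:4])=[CH2:1].[C-:5]#[O+:7]`. As drawn, from left to right, this step is a cheletropic loss of carbon monoxide from a cyclic ketone to a diene. On the left stands one molecule, a five-membered cyclic ketone with one double bond in the ring. On the right stand two molecules: the open-chain diene `[CH2:1]=[C:8](C)[C:9](=[CH2:4])C1CCCC1` and carbon monoxide `[C-:5]#[O+:7]`. Two bonds break, C4-C5 and C1-C5, and both are bonds to the carbonyl carbon. No bond on the product side joins a new pair of atoms. C5-O7, drawn double in the ketone, is drawn triple in carbon monoxide, with a formal negative charge on C5 and a formal positive charge on O7. C4-C9 rises to a double bond, and C8-C1 rises to a double bond. C9-C8, the double bond of the ring, drops to a single bond. The four carbons C1, C8, C9 and C4 form the open chain of the diene, with C1 and C4 as its methylene ends. Throughout this class one molecule becomes two; both reaction energies are differences between the separate, relaxed molecules of the two sides, product side less reactant side; everything here is at B3LYP-D3(BJ)/def2-SVP in the gas phase, the geometries and harmonic frequencies too. This step's reaction energy: 32.9 kcal/mol in electronic energy, 29.5 kcal/mol with zero-point energy; the correction is -3.4 kcal/mol. Every vibration keeps some energy even at absolute zero, its zero-point energy; two molecules made from one have fewer vibrations together than the one had. For the 8,144 computed steps of whatever class in which one molecule becomes two, the largest with 24 non-hydrogen atoms, -3.8 kcal/mol is the median correction, and from -5.0 kcal/mol to -2.4 kcal/mol lie four in five; without a class to go by, the estimate is the electronic reaction energy less 3.8 kcal/mol, give or take 1.4 kcal/mol. Counting this class alone, 454 steps give a median correction of -4.1 kcal/mol, four in five between -4.3 kcal/mol and -3.8 kcal/mol; this step lies over that range. On a further step of the class the estimate of the reaction energy with zero-point energy is its electronic reaction energy less 4.1 kcal/mol, give or take 0.3 kcal/mol, as far as that range reaches from the median; it is the correction's spread that the margin measures: how accurate the reaction energy is at this level is another matter. For this step the count of molecules alone leads to 29.1 kcal/mol, the calculation to 29.5 kcal/mol: a gap of 0.4 kcal/mol, inside the count's margin of 1.4 kcal/mol. With the class known, 32.9 kcal/mol less 4.1 kcal/mol comes to 28.8 kcal/mol, which leaves 0.7 kcal/mol to the computed 29.5 kcal/mol, outside the class's margin of 0.3 kcal/mol; on this step the rule by the count of molecules is the closer of the two. B3LYP-D3(BJ)/def2-SVP puts this step's electronic reaction energy too high: on the same geometries ωB97M-V/def2-TZVP gives +27.4 kcal/mol.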